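The forecaster thought first of a four-centre exchange, and it reasoned that four atoms would have to act at once. What can be read off the structures alone? The reactant is `[H]/N=C(\CC(C)C)C(=O)O`, with labels `[H]/N=C(\C[CH:9](C)C)[C:5](=O)[OH:2]`. C9 carries two methyl groups and H9. C5 is the carbon of the acid group and carries the hydroxyl oxygen O2. The products are `[H]/N=C1\C[C:9](C)(C)[C:5]1=O` and water. Four bonds change: C9-C5 forms, O2-H9 forms, C9-H9 breaks, and C5-O2 breaks. The four reacting atoms make a ring of four at the transition state, and the new carbon ring of the product has four members as well.

The forecaster reasoned that nothing in the structure would help. It thought that H9 was a plain alkyl hydrogen with no acidity, and it thought that handing it to a hydroxyl oxygen would cost a great deal. The forecaster argued that the hydroxyl group could leave only as water, so it expected C5-O2 to be stretched a good deal before the new carbon-carbon bond gave anything back. The forecaster judged the small-ring ketone to be a costly product, so it expected the transition state to resemble the product. The forecaster concluded that the barrier would be very high. It expected a stretched carbon-oxygen bond and a stretched carbon-hydrogen bond at the saddle point.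

What has to be known to test this? The geometry of the saddle point comes before anything else. The calculation gives C9-C5 at 2.14 Å and O2-H9 at 1.22 Å and C9-H9 at 1.48 Å and C5-O2 at 1.90 Å at the transition state.

Distances alone do not say how far a bond has changed, and a scale is needed for that. In what follows, by bond order is meant the Wiberg bond order in the IAO basis, by charge the IAO charge, at B3LYP-D3(BJ)/def2-SVP on the data set's geometries. On the two breaking bonds the calculation gives this much: C9-H9 has made 66% of its change in bond order at the transition state, and C5-O2 has made 63% of its change in bond order. On the two forming bonds: C9-C5 has made 34% of its change in bond order, and O2-H9 has made 47% of its change in bond order. How do the breaking bonds stand against the ring closure? Here C9-H9 is further along than C9-C5 at the transition state, and at the transition state, C9-C5 is less advanced than C5-O2. And over all four bonds? The calculation finds that the four forming and breaking bonds have made 52% of their change in bond order on average at the transition state.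

Where does the charge sit in the four-atom ring? The calculation puts a charge of -0.64 e on O2 and a charge of 0.43 e on C5. On the other two corners it puts a charge of -0.13 e on C9 and a charge of 0.29 e on H9.

Now the heights, and before them the convention that they need. Throughout, energies are given in electronic energy at B3LYP-D3/TZVP in the gas phase, unless something else is named, and a barrier is counted from the reactant as the data set optimised it on its own. The energies are the RGD1 data set's own, at B3LYP-D3/TZVP; the set assigned the saddle point to this reaction with a trained classifier and reports no path followed from it at a DFT level; bond orders and charges are ours, at B3LYP-D3(BJ)/def2-SVP on the data set's geometries. How high is the saddle point? The calculation gives a barrier of 87.0 kcal/mol in electronic energy at B3LYP-D3/TZVP in the gas phase (above the reactant as the data set optimised it on its own). How do the two sides stand to one another? The calculation gives a reaction energy of 32.4 kcal/mol in electronic energy at B3LYP-D3/TZVP in the gas phase (between the molecules of the two sides, each as the data set optimised it on its own). And the way back, ketone and water to the acid? For that the calculation gives a 54.6 kcal/mol reverse barrier in electronic energy at B3LYP-D3/TZVP in the gas phase (above the separate products, each as the data set optimised it on its own).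

What remains is to hold each guess against its number. On the height: the blind forecast of 84.0 kcal/mol for the barrier in electronic energy at B3LYP-D3/TZVP in the gas phase (above the reactant as the data set optimised it on its own) came out 3.0 kcal/mol too low. On the breaking bond to hydrogen: the blind forecast of 1.45 Å for C9-H9 at the transition state came out 0.03 Å too short, which counts as a hit. On the breaking bond to oxygen: the forecast of 1.95 Å for C5-O2 came out 0.05 Å too long, which counts as a hit. On the look of the saddle point: the blind forecast that the transition state would be late does not hold: the saddle point is central.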